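We begin with the groups beside the moving bond. In `n1ccccc1-c1csc(NC[C@H]2[C@H]3[CH2:5][N:6]([CH2:4][C@H]32)[C:1]([CH3:2])=[O:3])n1`, molecule A, the carbonyl carbon C1 holds the methyl C2 and the oxygen O3, and N6 holds the ring methylenes C4 and C5, in a ring fused to a cyclopropane. In `[CH2:10]1[N:7]([C:13](=[O:8])[c:12]2cc3cccnc3c[cH:9]2)[CH:11]2CCN(C1)CC2`, molecule B, the carbonyl carbon C13 holds the oxygen O8 and the aromatic carbon C12 of a quinoline, and N7 holds the methylene C10 and the bridgehead methine C11 of a bridged diamine cage. At the moving part the two drawings share a carbonyl whose carbon is bonded to a ring nitrogen, and that nitrogen bonds to two further ring carbons. In each the step is a turn around the bond from carbon to nitrogen of a tertiary amide. Here the two drawings part: C1 ends in a methyl and C13 in an aromatic ring, while N6 has two methylene neighbours and N7 has a methylene and a methine. The structures and energies were produced by OrbMol v2, which is a neural network potential. We take molecule A first and keep our eye on the oxygen. The side of O3 of molecule A is held by C4 in the first minimum and by C5 in the second minimum. The dihedral angle O3-C1-N6-C5 of molecule A is about 180° in the first minimum, 62° at the saddle point and about 0° in the second minimum. The torsion O3-C1-N6-C4 of molecule A reads -64° at the saddle, against about 0° in the first minimum and about 175° in the second minimum. At the transition state both groups on N6 of molecule A lean toward O3, one on each face of the carbonyl plane. What does the axis do during the turn? C1-N6 of molecule A goes from 1.36 Å in the first minimum to 1.44 Å at the saddle and to 1.36 Å in the second minimum. What happens around the nitrogen? The sum of the three bond angles at N6 of molecule A is 360° in the first minimum, about 335° at the saddle and 360° in the second minimum. C1-O3 of molecule A reads 1.21 Å at the saddle point, against 1.22 Å in the first minimum and 1.22 Å in the second minimum. C1-C2 of molecule A moves from 1.51 Å through 1.50 Å in the transition structure to 1.51 Å. Numbers mean gas-phase electronic energy, counted from the first minimum. On that scale we reach a saddle point 18.8 kcal/mol above the start for molecule A. Each barrier comes from one starting conformer only. The end minus the start of molecule A is 0.5 kcal/mol, too little to call one the lower. OrbMol v2 imitates ωB97M-V/def2-TZVPD. Now we move to the quinoline amide and put the same questions to it. C11 and C10 of molecule B trade places: C11 is on the side of O8 in the first minimum, C10 in the second minimum. The torsion O8-C13-N7-C10 of molecule B reads 63° in the transition structure, against about 170° in the first minimum and about 0° in the second minimum. The dihedral angle O8-C13-N7-C11 of molecule B reads -64° at the saddle, against about -5° in the first minimum and about -160° in the second minimum. At the saddle point both groups on N7 of molecule B lean toward O8, one on each face of the carbonyl plane. C13-N7 of molecule B is 1.36 Å in the first minimum, 1.44 Å in the transition structure and 1.37 Å in the second minimum. The total of the bond angles around N7 of molecule B moves from 360° through about 335° at the transition state to 355°. In the first minimum C13-O8 of molecule B is 1.22 Å, at the transition state 1.21 Å, in the second minimum 1.22 Å. C13-C12 of molecule B reads 1.49 Å at the saddle point, against 1.50 Å in the first minimum and 1.50 Å in the second minimum. What does the aromatic ring do meanwhile? A turn about C13-C12 of molecule B comes with the motion. The tilt about C13-C12, counted from flat, of molecule B goes from about 60° in the first minimum to about 0° in the transition structure and to about 60° in the second minimum. On the energy side we write down a climb of 13.6 kcal/mol to the saddle point for molecule B, and beside it a barrier of 12.3 kcal/mol for the way back of molecule B. Each molecule has a single located transition state here, and more may exist. The second minimum of molecule B sits 1.3 kcal/mol above the first. Molecule B passes over a barrier 5.2 kcal/mol lower than that of molecule A. Let us step back from the axis and read the rest of each drawing: molecule A carries a methylene, an amine, a thiazole and a pyridine on its cyclopropane, and molecule B carries a further ring nitrogen in its cage. These molecules differ in more than the groups beside the axis.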